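`O=c1o[cH:2][cH:4][cH:3][cH:6]1.CCC[CH:7]=[CH2:5]>>CCC[C@H:7]1[C@H:2]2OC(=O)[C@H:6]([CH:3]=[CH:4]2)[CH2:5]1`

`O=c1o[cH:2][cH:4][cH:3][cH:6]1.C1CC1[CH:7]=[CH2:5]>>O=C1O[C@H:2]2[CH:4]=[CH:3][C@@H:6]1[CH2:5][C@H:7]2C1CC1`

As drawn, from left to right, either reaction is a Diels-Alder reaction of a 2-pyrone with an alkene.

The pyrone is the same in the propyl member and the cyclopropyl member: a six-membered ring of five carbons and one oxygen, with a carbonyl group on a carbon beside the ring oxygen. Its diene is the four-carbon chain C2, C4, C3, C6, in which C2 is bonded to the ring oxygen and C6 to the carbonyl carbon. The partner in each member is a terminal alkene with a double bond between C5 and C7, and C5 is its methylene end. Two bonds form in each member: C6-C5 and C2-C7. No bond breaks as drawn. C5-C7, C6-C3 and C4-C2 each drop to a single bond, and C3-C4 rises to a double bond. The one group that changes is the substituent on C7: a propyl chain in the propyl member, a cyclopropyl ring in the cyclopropyl member. It stands directly on an atom that gains a bond. Each product is a bicyclic lactone with bridgeheads C2 and C6, joined by three two-atom bridges: C4 and C3, C7 and C5, and the ring oxygen with the carbonyl carbon.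

Either member's barrier starts from the separated molecules; the geometries come from B3LYP-D3(BJ)/def2-SVP for both levels; at 1.0 kcal/mol or less a gap counts as too close to call; electronic energy and the gas phase hold for every barrier here. At B3LYP/def2-SVP one finds a barrier of 26.5 kcal/mol for the propyl member and of 27.6 kcal/mol for the cyclopropyl member: the two lie 1.1 kcal/mol apart, and the propyl member has the lower barrier. The propyl member comes to a barrier of 17.1 kcal/mol at B3LYP-D3(BJ)/def2-SVP, the cyclopropyl member to one of 17.6 kcal/mol; at 0.5 kcal/mol apart the two are too close to call. Set against B3LYP/def2-SVP, B3LYP-D3(BJ)/def2-SVP moves the propyl member's barrier by -9.4 kcal/mol and the cyclopropyl member's by -10.0 kcal/mol; the gap, the cyclopropyl member's barrier less the propyl member's, goes from +1.1 kcal/mol to +0.5 kcal/mol: a move of 0.6 kcal/mol. Across 178 counted pairs of 125 reactions in this class, a single barrier moves by a median of 11.0 kcal/mol, the gap of a pair by a median of 0.8 kcal/mol, signs left aside; eight of ten gaps keep within 1.4 kcal/mol; counted over the 122 pairs whose gap is called at B3LYP/def2-SVP: the same order at B3LYP-D3(BJ)/def2-SVP in 107, the other order in 1, too close to call in 14; the count holds this pair too. For a further pair of this class, the estimate of the gap at B3LYP-D3(BJ)/def2-SVP is the gap at B3LYP/def2-SVP, to within 1.4 kcal/mol in eight cases of ten; a single barrier is another matter: its median move, 11.0 kcal/mol, is at least twice the gap's, 0.8 kcal/mol; none of these numbers says how accurate either level is. The gap of this pair moves by 0.6 kcal/mol, which lies within the 1.4 kcal/mol of eight in ten; the pair's order, called at B3LYP/def2-SVP, comes too close to call at B3LYP-D3(BJ)/def2-SVP.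

How often such an estimate holds was counted on some computed cases of the class; for further cases it may hold less often.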